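A: Start with the bonds that form and break in this step: `CC[C:1](c1ccc2c(c1)oc(=O)n2CCN1CCCCC1)=[O:2].[RuH:3]<-1<-2<-3<-4<-5<-6(<-[c]7([cH]2[c]6(C)[cH]5[c]3([cH]74)C)C)[O]CC[NH:4]1C>>CC[C@H:1](c1ccc2c(c1)oc(=O)n2CCN1CCCCC1)[OH:2].[Ru:3]1<-2<-3<-4<-5<-6(<-[cH]7[c]6(C)[cH]5[c]2([cH]4[c]37C)C)[N:4](CC[O]1)C`.

B: By the drawing, C1-H3 and O2-H4 form, and Ru3-H3 and N4-H4 break.

A: The step is the reduction of a carbonyl group by a ruthenium hydride and the amine bound beside it.

B: How do I read the marks around Ru3?

A: An arrow in the drawing shows a ligand atom that lends electrons to the metal, and arrows from neighbouring carbons stand for one side-on hold.

B: OrbMol v2 (a neural network potential) provided both energies and geometries.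

A: Now read the drawing. C1 is a carbonyl carbon, double-bonded to O2, and it carries an ethyl group and a fused ring system whose side chain ends in a saturated nitrogen ring. H3 sits on Ru3, and H4 sits on N4. What else does the metal hold?

B: At the start Ru3 carries mesitylene and an amino alkoxide. N4 carries a methyl group, and an ethylene bridge links it to the alkoxide oxygen, closing a five-membered chelate ring with Ru3. In the end drawing, O2 is a hydroxyl group on C1, and N4 keeps its methyl group, its bridge and its bond to Ru3.

A: Do the partners drift apart once the alcohol has formed?

B: At the start and at the end the two drawn molecules form one complex. No bond lengths are given for the start and the end, as too few were checked.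

A: Does the hydride travel ahead of the proton, or do they go as a pair?

B: The hydride still bridges metal and carbon at the transition state, nearer to carbon, while the proton is on the move. C1-H3 measures 1.21 Å in the transition state, and at the transition state Ru3-H3 reads 1.96 Å. N4-H4 measures 1.15 Å in the transition structure, while O2-H4 reads 1.36 Å at the saddle.

A: What has become of the carbonyl link, and does the chelate nitrogen stay on the metal?

B: At the transition state O2-C1 measures 1.33 Å. Ru3-N4 is 2.10 Å at the saddle.

A: How straight are the paths of the moving hydrogens?

B: The angle Ru3-H3-C1 is 153° at the transition state. The angle N4-H4-O2 is 173° at the saddle.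

A: Is this saddle point the only one along the path?

B: A stop on the way, at an ion pair in which only the hydride has moved, is not ruled out by this method, and it would mean a second saddle point.

A: OrbMol v2 imitates ωB97M-V/def2-TZVPD; a small network taught at this level on similar steps corrected the electronic energies.

B: Zero-point energy is left out of the electronic energies, while a hydrogen moves in this step.

A: The scale is gas-phase electronic energy, from the starting minimum.

B: The step then has an activation barrier of 13.7 kcal/mol.

A: Just one starting conformer and arrangement of the partners was followed.

B: And how do the two ends compare? End minus start is 0.3 kcal/mol, too little to call one the lower.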